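Start with what hangs on the reacting atoms in the drawing: `CCCC1([S@H+:6][Si-:8](C)C)CC1>>CCCC1([S:6][SiH:8](C)C)CC1`. The step drawn here, read from left to right, is a shift of a hydrogen from sulfur to silicon in the Lewis adduct of a silylene with a single thiol molecule, the second half of the insertion into the S-H bond, computed in the gas phase. On the left, S6 has three neighbours, namely H6, Si8 and a ring carbon, and it bears the formal plus charge. Si8 also has three neighbours, namely S6 and two methyl groups, and it bears the formal minus charge. That ring carbon is one member of a three-membered ring, whose other two members are methylene carbons, and it also carries an unbranched propyl chain. On the right, the molecule is drawn neutral. S6 has two neighbours, the ring carbon and Si8, while Si8 has four: S6, the former H6 and the two methyl groups. The S6-H6 bond breaks and the Si8-H6 bond forms. H6 passes from S6 to Si8, and these two atoms are directly bonded to each other. The geometries are those optimised in the gas phase, and a solvent model enters by single-point energies on them; all barriers rest on electronic energies from B3LYP-D3(BJ)/def2-SVP; a barrier is counted from the reactant at its lowest located minimum. This step has a barrier of 10.5 kcal/mol in the gas phase and one of 12.2 kcal/mol in a conductor-like polarizable continuum model of toluene; the shift with the change of medium is +1.7 kcal/mol. Across the 141 steps counted in this class, this change of medium moves the barrier by +2.0 kcal/mol in the median; +1.5 kcal/mol to +2.4 kcal/mol covers eight of ten steps; this step, itself counted, lies within that span. When a further step of the class is taken up, add 2.0 kcal/mol to its barrier in the gas phase to estimate the one in the conductor-like model of toluene, in most cases within 0.5 kcal/mol, the farthest that the span runs from its median; the margin tells how well the one medium's barrier can stand in for the other's, nothing on the continuum model's accuracy. This step's barrier by the rule is 10.5 kcal/mol plus 2.0 kcal/mol, which is 12.5 kcal/mol; computed in the conductor-like model of toluene, the barrier is 12.2 kcal/mol; the two lie 0.3 kcal/mol apart, inside the margin; had nothing been added, 1.7 kcal/mol would lie between the two.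

How often such an estimate holds was counted on some computed cases of the class; for further cases it may hold less often.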